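I start with the step as drawn: `C[C:4]1=[CH:9][CH:2]=[CH:7]C1.CCOC(=O)[C:3]#[CH:8]>>CCOC(=O)[C:3]1=[CH:8][C@:4]2(C)C[C@H:7]1[CH:2]=[CH:9]2`. I read the five-membered ring first. C4 carries the methyl group and is joined to the ring methylene. C7 carries only a hydrogen and is joined to the same methylene. C9 and C2 lie between C4 and C7 and carry hydrogens. Now the alkyne. C3 carries the ester group, and C8 carries a hydrogen. Two bonds form: C4-C8 and C7-C3. So the methyl-bearing carbon meets the hydrogen-bearing alkyne end, and the ester-bearing end meets C7. As drawn, C4-C9 and C2-C7 drop to single bonds, C9-C2 rises to a double bond, and C3-C8 goes from triple to double. As drawn, from left to right, this step is a Diels-Alder reaction with an alkyne as the dienophile. Turning an acyl group about its bond to the alkyne carbon can give more than one saddle point, and only one of them is given here, so its barrier is not shown to be the lowest; in a check of twelve reactions of ester and ketone alkynes (b3lyp-d3bj with def2-svp, three starts each, one group turned) two or three were found, the next about as high as the lowest on ten.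

How high is the saddle point of this step? Is that one number or several? What happens to it when I change the kind of energy, and what happens when I change the level?

I fix my convention now. Unless something else is named, barriers are counted from the separated molecules and given in electronic energy, in the gas phase, at ωB97M-V/def2-TZVP//B3LYP-D3(BJ)/def2-SVP. I begin with a 15.1 kcal/mol barrier at ωB97M-V/def2-TZVP//B3LYP-D3(BJ)/def2-SVP in the gas phase, in electronic energy, above the separated molecules.

Now I bring in the vibrations, one kind of energy at a time. Zero-point energy comes first, and I get a 16.4 kcal/mol barrier at ωB97M-V/def2-TZVP//B3LYP-D3(BJ)/def2-SVP in the gas phase, in electronic energy with zero-point energy, above the separated molecules. I check the same move on the geometry's own level. At B3LYP-D3(BJ)/def2-SVP in the gas phase, electronic energy with zero-point energy in place of electronic energy raises the barrier, counted from the separated molecules, by 1.3 kcal/mol. Enthalpy is next, with a 15.8 kcal/mol barrier at ωB97M-V/def2-TZVP//B3LYP-D3(BJ)/def2-SVP in the gas phase, in enthalpy, above the separated molecules. Again I check the geometry's own level. At B3LYP-D3(BJ)/def2-SVP in the gas phase, enthalpy in place of electronic energy moves the barrier, counted from the separated molecules, by 0.7 kcal/mol: the two values count as about the same. Then comes free energy, where the calculation places the step at a 28.9 kcal/mol barrier at ωB97M-V/def2-TZVP//B3LYP-D3(BJ)/def2-SVP in the gas phase, in free energy (harmonic, 1 atm), above the separated molecules. On the geometry's own level, at B3LYP-D3(BJ)/def2-SVP in the gas phase, free energy (harmonic, 1 atm) in place of electronic energy raises the barrier, counted from the separated molecules, by 13.8 kcal/mol.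

The low modes are the next switch. The treatment after Grimme puts each vibration's entropy between that of a harmonic oscillator and that of a free rotor, closer to the rotor the softer the vibration, while zero-point energy and enthalpy stay harmonic. With it I write down a 29.9 kcal/mol barrier at ωB97M-V/def2-TZVP//B3LYP-D3(BJ)/def2-SVP in the gas phase, in free energy (low modes after Grimme, 1 atm), above the separated molecules. The standard state is my last switch. The harmonic treatment now yields a 27.0 kcal/mol barrier at ωB97M-V/def2-TZVP//B3LYP-D3(BJ)/def2-SVP in the gas phase, in free energy (harmonic, 1 M), above the separated molecules. The treatment after Grimme yields a 28.0 kcal/mol barrier at ωB97M-V/def2-TZVP//B3LYP-D3(BJ)/def2-SVP in the gas phase, in free energy (low modes after Grimme, 1 M), above the separated molecules.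

Now I keep the geometries and swap the level. Side by side, the barrier in electronic energy above the separated molecules in the gas phase, always with the saddle point and the minima on both sides as optimised at B3LYP-D3(BJ)/def2-SVP, comes to 10.0 kcal/mol at B3LYP-D3(BJ)/def2-SVP, 13.7 kcal/mol at M06-2X/6-311+G(d,p), 15.3 kcal/mol at M06-2X/def2-TZVP, 14.1 kcal/mol at ωB97X-D/def2-SVP and 15.1 kcal/mol at ωB97M-V/def2-TZVP. I take the shifts in turn. From B3LYP-D3(BJ)/def2-SVP to M06-2X/6-311+G(d,p)//B3LYP-D3(BJ)/def2-SVP the barrier, counted from the separated molecules, rises by 3.7 kcal/mol; both barriers are in electronic energy in the gas phase. Next, from B3LYP-D3(BJ)/def2-SVP to M06-2X/def2-TZVP//B3LYP-D3(BJ)/def2-SVP the barrier, counted from the separated molecules, rises by 5.3 kcal/mol; both barriers are in electronic energy in the gas phase. Then, from B3LYP-D3(BJ)/def2-SVP to ωB97X-D/def2-SVP//B3LYP-D3(BJ)/def2-SVP the barrier, counted from the separated molecules, rises by 4.1 kcal/mol; both barriers are in electronic energy in the gas phase.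

Where does the step lead? The path ends with a -35.0 kcal/mol reaction energy at B3LYP-D3(BJ)/def2-SVP in the gas phase, in electronic energy, between the minima at the two ends of the path. The calculation gives a -37.2 kcal/mol reaction energy at ωB97M-V/def2-TZVP//B3LYP-D3(BJ)/def2-SVP in the gas phase, in electronic energy, between the minima at the two ends of the path.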